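Which bonds change, and between which named atoms, in the step `COC[S:8]C.Fc1c(F)c(F)c([C:4](=[O:7])[O:1][OH:2])c(F)c1F>>COC[S@@:8](C)=[O:2].Fc1c(F)c(F)c([C:4]([OH:7])=[O:1])c(F)c1F`?

S8 of `COC[S:8]C` carries two carbon groups, a methyl group and a methoxymethyl group, and in the second of these a methylene carbon stands between S8 and the ether oxygen. In `[O:7]=[C:4]([O:1][OH:2])c1c(F)c(F)c(F)c(F)c1F`, C4 is bonded to the aryl ring, to O7 by a double bond and to O1 by a single bond. O1 is joined to O2, and O2 bears H2, the one hydrogen on oxygen in that molecule. The aryl ring carries five fluorine atoms, one on each ring carbon that does not bear C4.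

As drawn, from left to right, this step is an oxidation of a sulfide or thiophene at sulfur by a peracid.

The oxygen that passes to sulfur is O2, the end atom of the peroxide unit. Two bonds break: O2-O1 is lost, which removes the peroxide link, and O2-H2 is lost, which takes H2 off O2. Two bonds form: the new bond S8-O2 joins the two molecules, and the new bond H2-O7 places H2 on the oxygen that was drawn as the carbonyl oxygen. In the same step, O1-C4 rises to a double bond and C4-O7 drops to a single bond. The methyl group, the methoxymethyl group, the aryl ring and its fluorine atoms keep all their bonds. New in the products are the sulfoxide oxygen O2 on S8, drawn with a defined configuration at S8, and a carboxylic acid at C4, with O1 as its carbonyl oxygen and O7 as its hydroxyl oxygen.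

Geometries from B3LYP-D3(BJ)/def2-SVP; on them electronic energies in the gas phase, barriers from the separated molecules. This step's barrier is 2.4 kcal/mol at B3LYP-D3(BJ)/def2-SVP and 13.4 kcal/mol at ωB97M-V/def2-TZVP: it moves by +11.0 kcal/mol. For that change the class's median is +10.6 kcal/mol over 68 steps computed alike; eight of ten lie between +9.8 kcal/mol and +12.3 kcal/mol; this step lies inside that span. For a next step of this class computed alike: add the class's median to the barrier at B3LYP-D3(BJ)/def2-SVP and allow for 1.7 kcal/mol: in eight of ten or more of these steps the sum lay that near the barrier at ωB97M-V/def2-TZVP. For this step the sum is 13.0 kcal/mol and the barrier at ωB97M-V/def2-TZVP 13.4 kcal/mol: 0.4 kcal/mol apart, within the allowance; with nothing added the two barriers lie 11.0 kcal/mol apart; this step is one of the 68 steps counted.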